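`O=[N+]([O-])/[CH:8]=[CH:6]/[CH:9]=[CH2:3].O=C/[CH:1]=[CH:7]/C(F)(F)F`

Which groups sit on the reacting atoms? Four dienes meet the same aldehyde, `O=C/[CH:1]=[CH:7]/C(F)(F)F`. In that aldehyde, C1 carries the aldehyde group and C7 carries the trifluoromethyl group. Each diene has a bare methylene end at C3, and its other end, C8, carries the group that varies. C6 and C9 lie between these two ends and bear no group in any member.

What do all four members share? Two bonds form: C3-C1 and C8-C7. C9-C6 rises to a double bond, and C3-C9, C6-C8 and C1-C7 drop to a single bond. The reacting atoms form a ring of six atoms at the transition state. With its labels, the nitro member reads `O=[N+]([O-])/[CH:8]=[CH:6]/[CH:9]=[CH2:3].O=C/[CH:1]=[CH:7]/C(F)(F)F>>O=C[C@@H:1]1[CH2:3][CH:9]=[CH:6][C@@H:8]([N+](=O)[O-])[C@H:7]1C(F)(F)F`.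

What differs between them? Only the group on C8, a reacting atom itself, and the dienes are `[CH2:3]=[CH:9]/[CH:6]=[CH:8]/[N+](=O)[O-]`, `[CH2:3]=[CH:9]/[CH:6]=[CH:8]/SC`, `[CH2:3]=[CH:9]/[CH:6]=[CH:8]/OC` and `[CH2:3]=[CH:9]/[CH:6]=[CH:8]/C`. The methylthio and methoxy groups form a pair: each is a methyl group held on C8 through a single atom, sulfur in one and oxygen in the other. The methyl group is bound to C8 through its own carbon. The nitro group is bound through nitrogen, and it is the one group of the four drawn with formal charges.

How high is the barrier in each member? For all the energies here, the level is ωB97M-V/def2-TZVP//B3LYP-D3(BJ)/def2-SVP in the gas phase and the energies are given in electronic energy, unless something else is named; a barrier is counted from the separated molecules. In the calculation, in rising order of the barrier in electronic energy above the separated molecules at ωB97M-V/def2-TZVP//B3LYP-D3(BJ)/def2-SVP in the gas phase: the methyl member, 14.5 kcal/mol, and the methylthio member, 15.1 kcal/mol, and the methoxy member, 15.5 kcal/mol, about the same; the nitro member, 17.6 kcal/mol. Across the series the computed barriers span a range of 3.1 kcal/mol between the lowest and the highest value of the barrier in electronic energy above the separated molecules at ωB97M-V/def2-TZVP//B3LYP-D3(BJ)/def2-SVP in the gas phase in the series.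

Does the reaction energy change along with the barrier? Ring closure comes with a reaction energy of -44.4 kcal/mol in electronic energy between the separate, relaxed molecules of the two sides at ωB97M-V/def2-TZVP//B3LYP-D3(BJ)/def2-SVP in the gas phase for the nitro member. Next stands a reaction energy of -45.4 kcal/mol in electronic energy between the separate, relaxed molecules of the two sides at ωB97M-V/def2-TZVP//B3LYP-D3(BJ)/def2-SVP in the gas phase for the methylthio member. Then comes a reaction energy of -42.3 kcal/mol in electronic energy between the separate, relaxed molecules of the two sides at ωB97M-V/def2-TZVP//B3LYP-D3(BJ)/def2-SVP in the gas phase for the methoxy member. The series also holds a reaction energy of -46.3 kcal/mol in electronic energy between the separate, relaxed molecules of the two sides at ωB97M-V/def2-TZVP//B3LYP-D3(BJ)/def2-SVP in the gas phase for the methyl member.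

Where on the path does the saddle point lie? The transition state is early in all four members.

How far have the new bonds come there? For this question and the ones behind it, bond orders are Wiberg bond orders in the IAO basis, at B3LYP-D3(BJ)/def2-SVP. The two forming bonds have made 36% of their change in bond order on average at the transition state of the nitro member, and the two forming bonds have made 38% of their change in bond order on average at the transition state of the methylthio member. For the remaining pair, the two forming bonds have made 35% of their change in bond order on average at the transition state of the methoxy member, and the two forming bonds have made 35% of their change in bond order on average at the transition state of the methyl member.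

What separates the two atoms of the bond at the methylene end? The optimised structures have C3-C1 at 2.37 Å at the transition state of the nitro member and C3-C1 at 2.32 Å at the transition state of the methylthio member. They also have C3-C1 at 2.30 Å at the transition state of the methoxy member and C3-C1 at 2.40 Å at the transition state of the methyl member.

How evenly do the two new bonds change? The calculation assigns a synchronicity of 0.86 at the transition state of the nitro member and a synchronicity of 0.88 at the transition state of the methylthio member. The remaining pair has a synchronicity of 0.95 at the transition state of the methoxy member and a synchronicity of 0.82 at the transition state of the methyl member. One member has a fact of its own here: C8-C7 and C3-C1 are about equally far along at the transition state of the methoxy member.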